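Here is the problem as it is set. We have the step `[H]/[N:5]=[CH:4]/C[C:2](N)([NH2:8])[CH3:7]>>[H]/[N:8]=[C:2](\N)C[CH:4]([NH2:5])[CH3:7]`, one molecule on each side. How high is the barrier, and which of the two breaking bonds, C2-C7 or N8-H8, is further along at the transition state? The convention for the answer: the level is B3LYP-D3/TZVP in the gas phase and the energies are given in electronic energy, unless something else is named; a barrier is counted from the reactant as the data set optimised it on its own. The saddle point and the energies, at B3LYP-D3/TZVP, come from the RGD1 data set, which assigned the saddle point to this reaction with a trained classifier and reports no path followed from it at a DFT level; ours, on the data set's geometries, are the bond orders and charges, at B3LYP-D3(BJ)/def2-SVP. The data set lists this step in the opposite direction: the side told here as the reactant is the one that it lists as the product, and the barrier told here is counted from the data set's own energies of the saddle point and of that side.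

Let us read the structures before we look at any number. In the reactant `[H]/[N:5]=[CH:4]/C[C:2]([CH3:7])(N)[NH2:8]`, C2 is a saturated carbon that carries two amino groups and the methyl carbon C7. A methylene carbon joins C2 to C4, and C4 is doubly bonded to N5. In the product `[H]/[N:8]=[C:2](\N)C[CH:4]([CH3:7])[NH2:5]`, the methyl carbon sits on C4, N5 carries the former H8, and C2 is doubly bonded to N8. So four bonds change as drawn. C2-C7 breaks and N8-H8 breaks. C7-C4 forms and N5-H8 forms. Beside them, C4-N5 drops to a single bond and C2-N8 rises to a double bond. The reacting atoms make a ring of six at the saddle point: C2, C7, C4, N5, H8, N8. We are moving a methyl group and a hydrogen in one step.

What would one say of the cost from the structures alone? The forecaster reasoned that a methyl carbon has neither a lone pair nor a pi system with which to span two carbons. It reasoned that both carbon-carbon contacts would therefore have to be stretched. The amino groups on C2 and the growing double bond to N8 were expected to help the leaving side, but the forecaster judged that an arrangement carrying both a heavy-atom shift and a hydrogen shift would be tight. It expected a barrier of the kind that alkyl shifts have, above that of hydrogen shifts. On geometry, the forecaster pictured the breaking carbon-carbon bond as partly broken, and it pictured the hydrogen about equally distant from the two nitrogens.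

Now the height. For this step the calculation gives a barrier in electronic energy at B3LYP-D3/TZVP in the gas phase (above the reactant as the data set optimised it on its own) that comes to 57.7 kcal/mol. On the height: the blind forecast of 68.0 kcal/mol for the barrier in electronic energy at B3LYP-D3/TZVP in the gas phase (above the reactant as the data set optimised it on its own) was 10.3 kcal/mol too high. Between the two sides we find a reaction energy of -12.3 kcal/mol in electronic energy at B3LYP-D3/TZVP in the gas phase (between the molecules of the two sides, each as the data set optimised it on its own). For the way back the calculation gives a reverse barrier of 70.0 kcal/mol in electronic energy at B3LYP-D3/TZVP in the gas phase (above the product as the data set optimised it on its own).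

Next question: what does the six-membered ring look like at the saddle point? The geometry shows C2-C7 at 2.48 Å and N8-H8 at 1.05 Å and C7-C4 at 2.26 Å and N5-H8 at 1.80 Å at the transition state. On the methyl side: the forecast of 2.15 Å for C2-C7 was 0.33 Å too short. On the hydrogen side: the forecast of 1.30 Å for N8-H8 was 0.25 Å too long.

Distances alone do not tell us how much bonding is left, so we turn to bond orders. A word on what we mean by them: the bond orders are of Wiberg's kind, in the IAO basis and the charges are IAO charges, at B3LYP-D3(BJ)/def2-SVP on the data set's geometries. For the two breaking bonds, the bond order of N8-H8 at the transition state, 0.75, is larger than that of C2-C7, 0.22. For the two forming bonds, the bond order of N5-H8 at the transition state, 0.14, is smaller than that of C7-C4, 0.36. As shares of each bond's own change: C2-C7 has made 78% of its change in bond order at the transition state, and N8-H8 has made 15% of its change in bond order. The methyl carbon between its two partners is where we look for charge, and the calculation puts -0.65 e on C7, with 0.34 e on C2. The two flanking bonds come out as C2-N8 with a bond order of 1.36 and C4-N5 with a bond order of 1.63. Over the whole ring, the four forming and breaking bonds have made 35% of their change in bond order on average, and this is an early transition state.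

Answer: a barrier of 57.7 kcal/mol in electronic energy at B3LYP-D3/TZVP in the gas phase (above the reactant as the data set optimised it on its own); C2-C7 further along than N8-H8 at the transition state.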